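What sits on the reacting atoms? In `C=C/[CH:9]=[N+:7](/C)[O-:3]` C9 carries a vinyl group and one hydrogen, N7 carries a methyl group and the formal positive charge, and O3 carries the formal negative charge. In `C[C:1](C=O)=[CH2:2]` C1 carries a methyl group and a formyl group, and C2 is a plain methylene end. The whole change as drawn is `C=C/[CH:9]=[N+:7](/C)[O-:3].C[C:1](C=O)=[CH2:2]>>C=C[C@H:9]1[N:7](C)[O:3][C@@:1](C)(C=O)[CH2:2]1`. As drawn, from left to right, this step is a 1,3-dipolar cycloaddition of a nitrone to an alkene.

Which bonds have to change? C9-C2 forms and O3-C1 forms, so a ring of five atoms closes, holding C9, N7, O3, C1 and C2. C9-N7 drops to a single bond, and C2-C1 drops to a single bond. In the product C1 is a quaternary centre, bonded to O3, C2, the methyl group and the formyl group. The saddle point in question is exo, with the formyl group s-cis to the reacting C2-C1 double bond.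

What should all this cost? The forecaster reasoned that the quaternary centre and the partly lost conjugation of the vinyl group would push the barrier up. The forecaster thought the aldehyde group would raise the reactivity of the alkene only modestly. The forecaster expected a clearly exothermic reaction, since two sigma bonds would form at the expense of two pi bonds. The new ring, the lost conjugation and the quaternary carbon should temper that release of energy.

A sceptic asks what any such number refers to, so the terms come first. Here the level is ωB97M-V/def2-TZVP//B3LYP-D3(BJ)/def2-SVP in the gas phase, the energies are given in electronic energy and a barrier is counted from the separated molecules, unless something else is named. How high is the climb, then? The calculation arrives at a barrier of 15.8 kcal/mol at ωB97M-V/def2-TZVP//B3LYP-D3(BJ)/def2-SVP in the gas phase, in electronic energy, above the separated molecules. The blind forecast of 15.5 kcal/mol for the barrier in electronic energy above the separated molecules at ωB97M-V/def2-TZVP//B3LYP-D3(BJ)/def2-SVP in the gas phase turned out 0.3 kcal/mol too low, which counts as a hit.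

Where else can the count begin? The two partners can also sit together in a complex. Taken as the starting point, that minimum gives a barrier of 21.2 kcal/mol at ωB97M-V/def2-TZVP//B3LYP-D3(BJ)/def2-SVP in the gas phase, in electronic energy, above the complex of the two partners. How far apart do the two zeros lie at the level that supplied the structures? Counted from the complex of the two partners the barrier in electronic energy at B3LYP-D3(BJ)/def2-SVP in the gas phase is 7.6 kcal/mol higher than counted from the separated molecules. Keep basis-set superposition in mind: with a double-zeta basis, partners that sit close use each other's basis functions, so the complex and the saddle point both come out a few kcal/mol too low relative to the separated molecules.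

What, then, of the method itself? Keeping the structures of the saddle point and of the minima on both sides as B3LYP-D3(BJ)/def2-SVP gave them, the barrier in electronic energy above the separated molecules in the gas phase is 10.7 kcal/mol at B3LYP-D3(BJ)/def2-SVP, 9.1 kcal/mol at PBE0-D3(BJ)/def2-SVP, 15.6 kcal/mol at ωB97X-D/6-311+G(d,p), 11.9 kcal/mol at ωB97X-D/def2-SVP and 15.8 kcal/mol at ωB97M-V/def2-TZVP. What does each change amount to, set against the level of the geometry? The first case is this: in electronic energy in the gas phase, the change from B3LYP-D3(BJ)/def2-SVP to PBE0-D3(BJ)/def2-SVP//B3LYP-D3(BJ)/def2-SVP lowers the barrier, counted from the separated molecules, by 1.6 kcal/mol. Next, in electronic energy in the gas phase, the change from B3LYP-D3(BJ)/def2-SVP to ωB97X-D/def2-SVP//B3LYP-D3(BJ)/def2-SVP raises the barrier, counted from the separated molecules, by 1.2 kcal/mol. And for the remaining pair of levels, in electronic energy in the gas phase, the change from B3LYP-D3(BJ)/def2-SVP to ωB97X-D/6-311+G(d,p)//B3LYP-D3(BJ)/def2-SVP raises the barrier, counted from the separated molecules, by 4.9 kcal/mol.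

Where does the step lead? The path has a -19.7 kcal/mol reaction energy at ωB97M-V/def2-TZVP//B3LYP-D3(BJ)/def2-SVP in the gas phase, in electronic energy, between the minima at the two ends of the path. The same path shows a -9.9 kcal/mol reaction energy at B3LYP-D3(BJ)/def2-SVP in the gas phase, in electronic energy, between the minima at the two ends of the path. The two sides have a -30.4 kcal/mol reaction energy at ωB97M-V/def2-TZVP//B3LYP-D3(BJ)/def2-SVP in the gas phase, in electronic energy, between the separate, relaxed molecules of the two sides. The blind forecast of -26.0 kcal/mol for the reaction energy in electronic energy between the separate, relaxed molecules of the two sides at ωB97M-V/def2-TZVP//B3LYP-D3(BJ)/def2-SVP in the gas phase turned out 4.4 kcal/mol too high.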